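What can be trusted before any calculation? Only what is drawn: `c1coc([C:7](=[O:9])[SiH3:1])n1>>c1coc([C:7][O:9][SiH3:1])n1`. In this member a silyl group stands on C7, O9 is doubly bonded to the same carbon, and an oxazol-2-yl ring completes the substitution at C7. Si1-O9 forms and Si1-C7 breaks in the same step, while C7-O9 drops to a single bond. The second member is `Cc1ccc([C:7](=[O:9])[SiH3:1])cc1`. One thing differs: the group on C7 is 4-methylphenyl in place of oxazol-2-yl. C7 is itself a reacting atom, the one that gives up silicon, and the changed group sits directly on it.

What might that group do to the barrier? The forecaster reasoned that C7 would turn electron-poor as the silyl group moved, and that the barrier would depend on how well the group on C7 could donate pi density to it. The 4-methylphenyl group was expected to feed density into that carbon. The forecaster thought the oxazol-2-yl group a poor pi donor, joined through the most electron-deficient carbon of its ring. The forecaster judged that sigma withdrawal would partly offset the lost donation. It concluded that the 4-methylphenyl member should have the lower barrier, and it guessed a figure for the gap.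

Unless something else is named, an energy here is an electronic energy at ωB97M-V/def2-TZVP on geometries from B3LYP-D3(BJ)/def2-SVP in the gas phase, and a barrier is counted from the reactant at its lowest located minimum. On the direction of the effect, the blind forecast that the 4-methylphenyl member would have the lower barrier holds: the barrier in electronic energy above the reactant at its lowest located minimum at ωB97M-V/def2-TZVP//B3LYP-D3(BJ)/def2-SVP in the gas phase for the oxazol-2-yl member, 33.5 kcal/mol, is higher than that for the 4-methylphenyl member, 27.9 kcal/mol. The blind forecast of 2.0 kcal/mol for the gap by which the 4-methylphenyl member would lie below the other, both barriers taken in electronic energy above the reactant at its lowest located minimum at ωB97M-V/def2-TZVP//B3LYP-D3(BJ)/def2-SVP in the gas phase, came out 3.6 kcal/mol too small. From one member to the other, the barrier in electronic energy above the reactant at its lowest located minimum at ωB97M-V/def2-TZVP//B3LYP-D3(BJ)/def2-SVP in the gas phase of the 4-methylphenyl member lies 5.6 kcal/mol below that of the oxazol-2-yl member.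

What happens at each transition state? A yardstick is needed for that: the bond orders are of Wiberg's kind, in the IAO basis, at B3LYP-D3(BJ)/def2-SVP. The changed group stands on C7. The bond to ask about is Si1-C7. The share of its change in bond order that Si1-C7 has made at the transition state of the oxazol-2-yl member, 43%, is smaller than that at the transition state of the 4-methylphenyl member, 53%. And Si1-O9, the new bond at the oxygen? The share of its change in bond order that Si1-O9 has made at the transition state of the oxazol-2-yl member, 55%, is smaller than that at the transition state of the 4-methylphenyl member, 67%.

How evenly do the two bonds change within each member? The synchronicity at the transition state of the oxazol-2-yl member, 0.88, and that at the transition state of the 4-methylphenyl member, 0.89, are about the same. And where on the path does the saddle point stand? The transition state is central in both members. Where does each step end? The reaction energy in electronic energy between the separate, relaxed molecules of the two sides at ωB97M-V/def2-TZVP//B3LYP-D3(BJ)/def2-SVP in the gas phase for the oxazol-2-yl member, 28.7 kcal/mol, is higher than that for the 4-methylphenyl member, 26.0 kcal/mol.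

What remains is the pair of bonds read as one figure. The mean share of their change in bond order that the two forming and breaking bonds have made at the transition state of the 4-methylphenyl member, 60%, is larger than that at the transition state of the oxazol-2-yl member, 49%. Does the barrier go along with that mean share here?

In this pair the lower barrier in electronic energy above the reactant at its lowest located minimum at ωB97M-V/def2-TZVP//B3LYP-D3(BJ)/def2-SVP in the gas phase goes with the larger mean share of their change in bond order that the two forming and breaking bonds have made at the transition state.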